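The bonds to be made and broken are read from the labelled reaction as drawn: `O=c1o[cH:4][c:2](-c2ccccc2)[cH:7][cH:8]1.FC(F)(F)[C:6]#[CH:5]>>O=C1O[C@@H:4]2[C:2](c3ccccc3)=[CH:7][C@H:8]1[C:6](C(F)(F)F)=[CH:5]2`. As drawn, from left to right, this step is a Diels-Alder reaction of a 2-pyrone with an alkyne. Two bonds form, C8-C6 and C4-C5, and none breaks. The first reactant, `O=c1o[cH:4][c:2](-c2ccccc2)[cH:7][cH:8]1`, is a six-membered ring of five carbons and one oxygen. The ring oxygen joins the carbonyl carbon to C4, and the ring runs on through C2 and C7 to C8, which closes back onto the carbonyl carbon. Written with localised bonds, this ring has its carbon-carbon double bonds at C2-C4 and C8-C7. C4 carries a hydrogen, C7 and C8 carry one each, and C2 carries the phenyl group. The second reactant, `FC(F)(F)[C:6]#[CH:5]`, has a triple bond between C6, which bears the trifluoromethyl group, and C5, which bears a hydrogen. C8-C6 therefore joins the trifluoromethyl-bearing alkyne carbon to the ring carbon next to the carbonyl group, and C4-C5 joins the hydrogen-bearing alkyne carbon to the ring carbon next to the ring oxygen. C2-C4 drops to a single bond, and C8-C7 drops to a single bond. C7-C2 rises to a double bond, and C6-C5 drops to a double bond. The product, `O=C1O[C@@H:4]2[C:2](c3ccccc3)=[CH:7][C@H:8]1[C:6](C(F)(F)F)=[CH:5]2`, is a bicyclic lactone with C4 and C8 as bridgeheads, each a stereocentre bearing a hydrogen. Three bridges of two atoms link them: the ring oxygen with the carbonyl carbon, C2 with C7, and C5 with C6. The level is B3LYP-D3(BJ)/def2-SVP throughout, and the kind of energy is electronic; the zero of every barrier is the separated molecules; a solvent model enters by single points alone, on the geometries optimised in the gas phase. For this step a barrier of 14.9 kcal/mol in the gas phase stands beside one of 14.8 kcal/mol in a conductor-like polarizable continuum model of toluene, and the shift is -0.1 kcal/mol. Across the 389 steps counted in this class, the shift of the barrier has +0.7 kcal/mol as its median and +0.3 kcal/mol to +1.2 kcal/mol as the span of eight in ten; this step is one of the counted; it lies below that span. Should a further step of the class come up, its barrier in the gas phase plus 0.7 kcal/mol stands for the one in the conductor-like model of toluene, in most cases within 0.5 kcal/mol, the span's greatest distance from the median; what the margin covers is the shift's spread among the counted steps, not a model's error; at 0.5 kcal/mol the margin is over half of the median's 0.7 kcal/mol: the rule says which way the barrier shifts rather than how far. For the step at hand, 14.9 kcal/mol plus 0.7 kcal/mol gives 15.6 kcal/mol, while the conductor-like model of toluene gives 14.8 kcal/mol, so that 0.8 kcal/mol lies between the two, outside the margin; the barrier in the gas phase, left as it is, lies 0.1 kcal/mol from the value computed in the conductor-like model of toluene: nearer than the rule's estimate.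

How often such an estimate holds was counted on some computed cases of the class; for further cases it may hold less often.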